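The question is which bonds change in `O=[C:3]=[CH:4][C:2](Cl)=[O:5].C[Si](C)(C)C[C:9](C)=[O:8]>>C[Si](C)(C)C[C@@:9]1(C)[O:5][C:2](Cl)=[CH:4][C:3](=O)[O:8]1` and how high the barrier of this step is.

Two bonds have to be made, O5-C9 and C3-O8, and no bond has to be broken outright; four other bonds change their order, namely C2-C4, O5-C2, C4-C3 and C9-O8. Start with the ketene `O=[C:3]=[CH:4][C:2](=[O:5])Cl`. C3 is its central ketene carbon, double-bonded to C4 and to an oxygen of its own. C4 carries one hydrogen and is joined by a single bond to C2. C2 is the carbon of the acid chloride group, and it bears the chlorine and the carbonyl oxygen O5. Now the ketone `C[C:9](=[O:8])C[Si](C)(C)C`. C9 is its carbonyl carbon, double-bonded to O8 and joined to a methyl group and to the methylene carbon of the trimethylsilylmethyl group.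

Read the change atom by atom. O5 reaches across to C9, and O5-C9 forms. O8 reaches across to C3, and C3-O8 forms. C9-O8 drops to a single bond, so C9 ends with four single bonds: to O5, O8, the methyl group and the methylene carbon. O5-C2 drops to a single bond. C2-C4 rises to a double bond, and the chlorine stays on C2. C4-C3 drops to a single bond, and C3 keeps its own oxygen as a carbonyl group. All six changes belong to the same step: the four-atom unit O5, C2, C4, C3 and the two-atom unit C9, O8 add to each other in a cycloaddition. The product `C[C@@:9]1(C[Si](C)(C)C)[O:8][C:3](=O)[CH:4]=[C:2](Cl)[O:5]1` is a six-membered ring with two ring oxygens; going round it, the atoms are C9, O5, C2, C4, C3 and O8.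

What remains is the height of the barrier of this step.

Energies are electronic, at B3LYP-D3(BJ)/def2-SVP; the barrier is counted from the complex of the two partners; each number in a solvent rests on single points at the gas-phase geometries and is set against the gas phase; 0.5 kcal/mol or less counts as about the same.

The calculation finds a barrier of 2.8 kcal/mol in the gas phase.

In the conductor-like model acetonitrile lowers the barrier by 1.7 kcal/mol and toluene lowers it by 0.9 kcal/mol.

In SMD acetonitrile lowers the barrier by 2.0 kcal/mol and toluene lowers it by 1.0 kcal/mol.

The conductor-like model and SMD lie within 0.5 kcal/mol of each other in the barrier, for each solvent.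

Charges are IAO charges.

The labelled atoms are, as drawn, C3 and C4 of the ketene unit, C2 and O5 of the acid chloride group, and C9 and O8 of the ketone group, and at them O5-C9 and C3-O8 form, O5-C2, C4-C3 and C9-O8 drop to single bonds, and C2-C4 rises to a double bond.

Signs aside, the labelled atoms bear about as much charge at the transition state as at the reactant end of the path.

In every 100 steps computed alike whose labelled atoms bear about as much charge, signs aside, at the transition state, acetonitrile in the conductor-like model lowers the barrier in 46, raises it in 18 and leaves it about the same in 36: this step belongs to the 46 with the lower barrier; in SMD acetonitrile lowers this step's barrier.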